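Which bonds have to be made and broken between the labelled atoms is read from the reaction as drawn: `C/[CH:2]=[C:9](\O)[CH:3](O)[C:8](=O)O>>C[CH:2]([C:8](=O)O)/[C:9](O)=[CH:3]\O`.

The steps of one class all share one pattern of changing bonds between the same elements; in this step a carbon-carbon bond forms, a carbon-carbon bond breaks, a carbon-carbon single bond becomes a double bond and a carbon-carbon double bond becomes a single bond; the members are steps that start from one molecule, taken from two public data sets and computed anew.

In the steps of one class the same bonds change and the same ones share an atom; the members have at most 10 non-hydrogen atoms.

C8-C2 is the bond to be made and C3-C8 the bond to be broken, and both involve C8, the carbon of the carboxylic acid group. The reactant is an enol with an unbranched chain of five carbons. C2 carries a methyl group and one hydrogen and stands in a double bond to C9. C9 bears a hydroxyl group and is singly bonded to C3. C3 carries a hydroxyl group, one hydrogen and the carboxylic acid group, which is attached through C8. The four carbons C2, C9, C3 and C8 are the reacting atoms, and at the saddle point they form a ring of four atoms. C9-C2 drops to a single bond, and C3-C9 rises to a double bond. The product is an enediol with a branched carbon skeleton. Through the new bond C8-C2, the carboxylic acid group now stands on C2, which also bears the methyl group, one hydrogen and C9. The new double bond C3-C9 joins two carbons that each bear a hydroxyl group.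

The two barriers are taken from the minimum at the reactant end of the path; one level serves throughout, B3LYP-D3(BJ)/def2-SVP in the gas phase, for geometries and harmonic frequencies too; in this class one molecule passes through the saddle point.

The zero-point energy is the vibrational energy left at absolute zero; the saddle point's share less the starting point's is added to the electronic barrier.

In electronic energy the barrier is 69.7 kcal/mol, with zero-point energy 67.3 kcal/mol: this step's correction comes to -2.4 kcal/mol.

-2.6 kcal/mol is the median correction over 812 of the class's steps, and -3.5 kcal/mol to -1.4 kcal/mol holds four in five of them; the step told here lies inside that range.

A margin of 1.2 kcal/mol around the electronic barrier less 2.6 kcal/mol took in at least four in five of these steps: keep it for a further step.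

Tried on this step: 69.7 kcal/mol with 2.6 kcal/mol taken off comes to 67.1 kcal/mol; the calculation gives 67.3 kcal/mol: 0.2 kcal/mol off, inside the margin.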